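`COC[N:4]=[N+:1]=[N-:3].C[C:9]([N+](=O)[O-])=[CH2:6]>>COC[N:4]1[N:1]=[N:3][CH2:6][C@:9]1(C)[N+](=O)[O-]`

`C[N:4]=[N+:1]=[N-:3].C[C:9]([N+](=O)[O-])=[CH2:6]>>C[N:4]1[N:1]=[N:3][CH2:6][C@:9]1(C)[N+](=O)[O-]`

One class holds both reactions shown: taken from left to right as drawn, either one is a 1,3-dipolar cycloaddition of an azide to an alkene.

Same in both: the left-hand side pairs an organic azide, chain N4, N1, N3, with one alkene, where C6 is a methylene end double-bonded to C9 and C9 carries a methyl group and a nitro group. The right-hand side is a single molecule in each case, a five-membered ring running N4, N1, N3, C6, C9 and back to N4. Two bonds form, for both members: N4-C9 forms and N3-C6 forms. No bond is gone outright. N4-N1 drops to a single bond, and C9-C6 drops to a single bond. The formal plus on N1 and the formal minus on N3 are absent on the right. C9 is drawn there as a stereocentre. The one group that changes is the substituent on N4: the methoxymethyl member has a methoxymethyl group there, the methyl member a methyl group. On each side that group sits directly on N4, an atom whose bonds change: on the left on the azide's end nitrogen, on the right on the ring nitrogen bonded to C9. In the methoxymethyl member the group's methylene carbon is the atom attached to N4, and its oxygen lies one atom further off.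

Lower means more negative or less positive, and a lower member is named only where the two differ by more than 1.0 kcal/mol; what is compared throughout is the electronic reaction energy in the gas phase; a reaction energy is, for both members, the difference between the separate, relaxed molecules of the two sides, left-hand side subtracted from right-hand side; reactants and products keep the structures optimised at B3LYP-D3(BJ)/def2-SVP, at whichever level their energy is computed.

The methoxymethyl member's reaction energy at B3LYP-D3(BJ)/def2-SVP amounts to -31.4 kcal/mol, the methyl member's to -29.8 kcal/mol: the methoxymethyl member is lower in reaction energy by 1.6 kcal/mol.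

At ωB97M-V/def2-TZVP the reaction energy of the methoxymethyl member is -33.9 kcal/mol and that of the methyl member -32.9 kcal/mol; the two differ by 1.0 kcal/mol: too close to call.

Run the methyl member's reaction forwards and the methoxymethyl member's backwards, on paper: the energy of that exchange is the methyl member's reaction energy less the methoxymethyl member's.

The methoxymethyl member's reaction energy shifts by -2.5 kcal/mol between B3LYP-D3(BJ)/def2-SVP and ωB97M-V/def2-TZVP; the methyl member's shifts by -3.1 kcal/mol; the difference between the two changes by 0.6 kcal/mol, from +1.6 kcal/mol to +1.0 kcal/mol.

The count for this class covers 490 pairs built from 505 reactions: 0.4 kcal/mol is the median size of a difference's change, 2.9 kcal/mol that of a reaction energy's shift; in eight pairs out of ten the change is 0.9 kcal/mol or less; 350 pairs can be ranked at B3LYP-D3(BJ)/def2-SVP, and at ωB97M-V/def2-TZVP the ranking is unchanged in 297, reversed in 3 and lost, as too close, in 50; this pair is part of that count.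

For a pair of the class that was not counted, the difference at B3LYP-D3(BJ)/def2-SVP serves as the estimate at ωB97M-V/def2-TZVP, to within 0.9 kcal/mol eight times out of ten; the ranking is kept in 297 of 350 ranked pairs; for a single reaction energy the median shift is 2.9 kcal/mol, two times the difference's 0.4 kcal/mol or more; the 0.9 kcal/mol reflects how the differences scatter, not how accurate either level is.

This pair: a change of 0.6 kcal/mol in the difference, within the 0.9 kcal/mol that covers eight pairs in ten; the methoxymethyl member lies lower at B3LYP-D3(BJ)/def2-SVP, while at ωB97M-V/def2-TZVP no lower member can be named.

How often such an estimate holds was counted on some computed cases of the class; for further cases it may hold less often.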